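In `[CH2:4]=[N+:2]=[N-:7].FC(F)(F)[N:3]=[CH2:6]>>FC(F)(F)[N:3]1[N:7]=[N:2][CH2:4][CH2:6]1`, C4-C6 and N7-N3 are the new bonds to make, C4-N2 drops to a single bond, and C6-N3 drops to a single bond.

The step drawn here, read from left to right, is a 1,3-dipolar cycloaddition of a diazo compound to an imine.

The left side holds two molecules. One is diazomethane, `[CH2:4]=[N+:2]=[N-:7]`, a chain of three heavy atoms with C4 as its methylene end, a formal plus charge on the central N2 and a formal minus charge on the terminal N7. The other is the imine `[CH2:6]=[N:3]C(F)(F)F`, in which N3 is double-bonded to the methylene carbon C6. The trifluoromethyl group on N3 is the one substituent at any reacting atom, and C4 and C6 each carry two hydrogens. The right side holds one molecule, `FC(F)(F)[N:3]1[CH2:6][CH2:4][N:2]=[N:7]1`, a five-membered ring of three nitrogens and two carbons. The formal plus charge on N2 and the formal minus charge on N7 are gone on that side, and the trifluoromethyl group now stands on a ring nitrogen.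

The class is one in which two molecules become one; energies, geometries and harmonic frequencies alike come from B3LYP-D3(BJ)/def2-SVP, gas phase; a reaction energy here is the product side's energy less the reactant side's, taken between the separate, relaxed molecules of the two sides; each species counts as an ideal gas at 1 atm, 298.15 K. This step's reaction energy: -27.0 kcal/mol in electronic energy, -9.5 kcal/mol in free energy; the correction is +17.5 kcal/mol. +13.5 kcal/mol is the entropy term by itself: two freely moving molecules have become one, which trades translation and rotation for vibration; the remaining +4.0 kcal/mol of the correction comes from zero-point energy and thermal enthalpy. Taking every class together, over 22,021 computed steps in which two molecules become one, none larger than 28 non-hydrogen atoms, the median of the corrections is +18.1 kcal/mol and four in five fall between +16.1 kcal/mol and +19.7 kcal/mol; a step of an unknown class can go by this: add 18.1 kcal/mol to its electronic reaction energy, give or take 2.0 kcal/mol. That count is mostly of cycloadditions, though, and a whole class of any kind can lie outside its margin, often at about 15 kcal/mol. Narrowed to this class (68 counted steps) the median correction is +18.6 kcal/mol and four in five fall between +17.5 kcal/mol and +19.5 kcal/mol; the step told here stands at the lower end of that range. The finer rule puts the reaction energy in free energy of a further step of the class at its electronic reaction energy plus 18.6 kcal/mol, margin 1.1 kcal/mol, that range's farthest reach from its median; the two margins come from how far the corrections scatter; the error of the level itself is in neither. On this step, by the count of molecules alone, -27.0 kcal/mol plus 18.1 kcal/mol gives -8.9 kcal/mol, 0.6 kcal/mol from the computed -9.5 kcal/mol: inside the count's margin of 2.0 kcal/mol. The class's rule yields -27.0 kcal/mol plus 18.6 kcal/mol, that is -8.4 kcal/mol, and leaves 1.1 kcal/mol to the computed -9.5 kcal/mol: inside the class's margin of 1.1 kcal/mol; of the two the rule by the count of molecules lands nearer.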